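`C[CH:9]=[N+:8]=[N-:4].C[C:3]#[C:1]Cc1ccccc1`

The ring in which the bonds change at the saddle point has five atoms, C9, N8 and N4 from one molecule and C1 and C3 from the other, in the reaction `C[CH:9]=[N+:8]=[N-:4].C[C:3]#[C:1]Cc1ccccc1>>C[C@H:9]1[N:8]=[N:4][C:1](Cc2ccccc2)=[C:3]1C`. As drawn, from left to right, this step is a 1,3-dipolar cycloaddition of a diazo compound to an alkyne.

Which bonds must change on the way across? C9 carries a methyl group and a hydrogen, and N4 is the terminal nitrogen of the chain. C3 carries a methyl group, and C1 a benzyl group. Two bonds form, C9-C3 and N4-C1. The triple bond C3-C1 becomes a double bond, and C9-N8 drops to a single bond. In the drawn product, N8 and N4 are joined by a double bond.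

Where was this path located? The saddle point and the minima on both sides were optimised at B3LYP-D3(BJ)/def2-SVP, and every other level here is a single point on those geometries. That leaves two open questions. What barrier does this one saddle point carry at each level, and how far apart do the levels put it? Here the level is B3LYP-D3(BJ)/def2-SVP in the gas phase, energies are told in electronic energy and a barrier is measured from the separated molecules, save where something else is named.

Take the shifts in turn, from the geometry's own level to each of the others. Beginning with the basis set alone, going from B3LYP-D3(BJ)/def2-SVP to B3LYP-D3(BJ)/def2-TZVP//B3LYP-D3(BJ)/def2-SVP, in electronic energy in the gas phase, raises the barrier, counted from the separated molecules, by 2.1 kcal/mol. Next comes another functional on that same basis set: going from B3LYP-D3(BJ)/def2-SVP to PBE0-D3(BJ)/def2-TZVP//B3LYP-D3(BJ)/def2-SVP, in electronic energy in the gas phase, raises the barrier, counted from the separated molecules, by 1.2 kcal/mol. A third functional arrives with a basis set of its own, and going from B3LYP-D3(BJ)/def2-SVP to M06-2X/6-31G(d)//B3LYP-D3(BJ)/def2-SVP, in electronic energy in the gas phase, raises the barrier, counted from the separated molecules, by 1.5 kcal/mol. A fourth functional keeps the basis set of the geometry's level, and going from B3LYP-D3(BJ)/def2-SVP to ωB97X-D/def2-SVP//B3LYP-D3(BJ)/def2-SVP, in electronic energy in the gas phase, raises the barrier, counted from the separated molecules, by 3.0 kcal/mol. That fourth functional then appears with another basis set: going from B3LYP-D3(BJ)/def2-SVP to ωB97X-D/6-311+G(d,p)//B3LYP-D3(BJ)/def2-SVP, in electronic energy in the gas phase, raises the barrier, counted from the separated molecules, by 3.4 kcal/mol.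

How high, then, are the barriers themselves? The calculation gives a barrier of 13.1 kcal/mol at B3LYP-D3(BJ)/def2-SVP in the gas phase, in electronic energy, above the separated molecules. The change of basis set leads to a barrier of 15.2 kcal/mol at B3LYP-D3(BJ)/def2-TZVP//B3LYP-D3(BJ)/def2-SVP in the gas phase, in electronic energy, above the separated molecules. The second functional comes out with a barrier of 14.3 kcal/mol at PBE0-D3(BJ)/def2-TZVP//B3LYP-D3(BJ)/def2-SVP in the gas phase, in electronic energy, above the separated molecules. For the third, on those same geometries, the result is a barrier of 14.6 kcal/mol at M06-2X/6-31G(d)//B3LYP-D3(BJ)/def2-SVP in the gas phase, in electronic energy, above the separated molecules. The fourth stands at a barrier of 16.1 kcal/mol at ωB97X-D/def2-SVP//B3LYP-D3(BJ)/def2-SVP in the gas phase, in electronic energy, above the separated molecules. With its other basis set, the same functional arrives at a barrier of 16.5 kcal/mol at ωB97X-D/6-311+G(d,p)//B3LYP-D3(BJ)/def2-SVP in the gas phase, in electronic energy, above the separated molecules.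

What remains is the energy between the two ends of the step, with the product set against the two reactants. The geometry's own level has a -56.9 kcal/mol reaction energy at B3LYP-D3(BJ)/def2-SVP in the gas phase, in electronic energy, between the separate, relaxed molecules of the two sides. In the same order of levels, the next entry is a -51.7 kcal/mol reaction energy at B3LYP-D3(BJ)/def2-TZVP//B3LYP-D3(BJ)/def2-SVP in the gas phase, in electronic energy, between the separate, relaxed molecules of the two sides. After it stands a -61.7 kcal/mol reaction energy at PBE0-D3(BJ)/def2-TZVP//B3LYP-D3(BJ)/def2-SVP in the gas phase, in electronic energy, between the separate, relaxed molecules of the two sides. Then there is a -61.8 kcal/mol reaction energy at M06-2X/6-31G(d)//B3LYP-D3(BJ)/def2-SVP in the gas phase, in electronic energy, between the separate, relaxed molecules of the two sides. The next level brings a -62.9 kcal/mol reaction energy at ωB97X-D/def2-SVP//B3LYP-D3(BJ)/def2-SVP in the gas phase, in electronic energy, between the separate, relaxed molecules of the two sides. The series closes with a -60.5 kcal/mol reaction energy at ωB97X-D/6-311+G(d,p)//B3LYP-D3(BJ)/def2-SVP in the gas phase, in electronic energy, between the separate, relaxed molecules of the two sides.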